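`C[C:4](/[CH:7]=[CH:8]/c1cc(F)cc(F)c1)=[N+:9]=[N-:3]`

Your question was: when the group on C8 is exchanged across seven diazo compounds, what changes along with the barrier?

Which quantity keeps company with that barrier: the charge on C8, the new bond at the transition state, or the reaction energy?

Let us begin with what all seven share, and take one member as drawn: `C[C:4](/[CH:7]=[CH:8]/c1cc(F)cc(F)c1)=[N+:9]=[N-:3]>>C[C:4]1=[CH:7][C@@H:8](c2cc(F)cc(F)c2)[N:3]=[N:9]1`. Read the left side. C4 carries a methyl group and is bonded to N9, and N9 is bonded to the end nitrogen N3. C4 also reaches through C7 to C8, and C7 and C8 are joined by a double bond. One new bond is drawn on the right: C8-N3 forms. C7-C4 rises to a double bond, and C8-C7 and C4-N9 each drop to a single bond. The product `CC1=C[C@@H](c2cc(F)cc(F)c2)N=N1` holds a five-membered ring. Every member closes its ring in this way.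

Now for what differs. The group that varies sits directly on C8, an atom of the new bond. Six members carry a six-membered ring there, joined through a ring carbon. The phenyl member `C[C:4](/[CH:7]=[CH:8]/c1ccccc1)=[N+:9]=[N-:3]` has only hydrogens on that ring. The 4-bromophenyl and 4-chlorophenyl members have their halogen on the ring carbon opposite the bond to C8. The 2-chlorophenyl member `C[C:4](/[CH:7]=[CH:8]/c1ccccc1Cl)=[N+:9]=[N-:3]` has it on the ring carbon next to that bond, and the 3,5-difluorophenyl member has two fluorines. The 4-pyridyl member `C[C:4](/[CH:7]=[CH:8]/c1ccncc1)=[N+:9]=[N-:3]` has a ring nitrogen opposite the bond to C8. The seventh, the dimethylcarbamoyl member `C[C:4](/[CH:7]=[CH:8]/C(=O)N(C)C)=[N+:9]=[N-:3]`, has no ring there: a carbonyl carbon bearing a nitrogen with two methyl groups is bonded to C8.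

How high is the climb? Before any height, one convention: what follows is electronic energy at ωB97M-V/def2-TZVP on geometries from B3LYP-D3(BJ)/def2-SVP in the gas phase, with each barrier counted from the minimum at the reactant end of the path, wherever nothing else is named. With that in hand, we can line the members up. In rising order of the barrier in electronic energy above the minimum at the reactant end of the path at ωB97M-V/def2-TZVP//B3LYP-D3(BJ)/def2-SVP in the gas phase: the 2-chlorophenyl member, 22.0 kcal/mol, and the dimethylcarbamoyl member, 22.3 kcal/mol, and the phenyl member, 22.4 kcal/mol, and the 4-bromophenyl member, 22.5 kcal/mol, and the 4-chlorophenyl member, 22.5 kcal/mol, and the 3,5-difluorophenyl member, 22.7 kcal/mol, and the 4-pyridyl member, 22.8 kcal/mol, about the same. The seven members span a range of 0.8 kcal/mol between the lowest and the highest value of the barrier in electronic energy above the minimum at the reactant end of the path at ωB97M-V/def2-TZVP//B3LYP-D3(BJ)/def2-SVP in the gas phase in the series.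

Now take the atom that receives the new bond, C8, in the starting diazo compound. For the next numbers, the charges are IAO charges and the bond orders are of Wiberg's kind, in the IAO basis, at B3LYP-D3(BJ)/def2-SVP. In rising order of the charge on C8 at the reactant end of the path: the dimethylcarbamoyl member, -0.24 e; the 2-chlorophenyl member, -0.18 e, and the 3,5-difluorophenyl member, -0.17 e, and the 4-bromophenyl member, -0.17 e, and the 4-chlorophenyl member, -0.17 e, and the 4-pyridyl member, -0.17 e, and the phenyl member, -0.17 e, about the same. Across the series the barrier in electronic energy above the minimum at the reactant end of the path at ωB97M-V/def2-TZVP//B3LYP-D3(BJ)/def2-SVP in the gas phase shows no usable straight-line relation with the charge on C8 at the reactant end of the path.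

What about the transition state itself: how far has the new bond come? The transition state is early in all seven members. Look at three groups of different build. C8-N3 has covered 34% of the way to its product bond order at the transition state of the phenyl member, with C8-N3 measuring 2.27 Å. C8-N3 has covered 33% of the way to its product bond order at the transition state of the 2-chlorophenyl member, with C8-N3 measuring 2.27 Å. C8-N3 has covered 36% of the way to its product bond order at the transition state of the dimethylcarbamoyl member, with C8-N3 measuring 2.25 Å.

Last, the other end of the path: where does the finished ring stand relative to the diazo compound? The closure carries a reaction energy for the 2-chlorophenyl member of -14.4 kcal/mol in electronic energy between the minima at the two ends of the path at ωB97M-V/def2-TZVP//B3LYP-D3(BJ)/def2-SVP in the gas phase. Beside that stands a reaction energy for the dimethylcarbamoyl member of -12.0 kcal/mol in electronic energy between the minima at the two ends of the path at ωB97M-V/def2-TZVP//B3LYP-D3(BJ)/def2-SVP in the gas phase. Beside those two stands a reaction energy for the 4-pyridyl member of -12.2 kcal/mol in electronic energy between the minima at the two ends of the path at ωB97M-V/def2-TZVP//B3LYP-D3(BJ)/def2-SVP in the gas phase.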